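`[N-:3]=[N+:8]=[O:6].C[C:5](C1CC1)=[CH2:9]`

I have two bonds to make: O6-C5 and N3-C9. In the drawing, O6-N8 and C5-C9 each drop to a single bond. I write the step out: `[N-:3]=[N+:8]=[O:6].C[C:5](C1CC1)=[CH2:9]>>C[C@@:5]1(C2CC2)[O:6][N:8]=[N:3][CH2:9]1`. As drawn, from left to right, this step is a 1,3-dipolar cycloaddition of nitrous oxide to an alkene.

Now I read the two molecules. The chain runs N3, N8, O6, with N8 in the middle. N8 carries a formal plus charge and N3 a formal minus charge. O6 is joined only to N8. O6 and N3 are the two ends of that chain. In the alkene, C5 and C9 share the double bond. C5 bears a methyl group and a cyclopropyl ring. C9 is a methylene end. So O6 goes to the substituted carbon and N3 goes to the methylene carbon. Neither the methyl group nor the cyclopropyl ring appears among the bonds that form.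

I check the drawn product. O6 is bonded to N8 and C5. C9 is bonded to N3 and C5, and it keeps its two hydrogens. C5 now carries four different groups: methyl, cyclopropyl, O6 and C9. The ring holds C5, O6, N8, N3 and C9, which makes five atoms. The drawing has a double bond between N8 and N3. The formal charges are gone.

I need numbers now, so I fix my terms. The setting, unless another is named: electronic energy, B3LYP-D3(BJ)/def2-SVP, the gas phase, with a barrier measured from the complex of the two partners. By bond order is meant the Wiberg bond order in the IAO basis, by charge the IAO charge.

I keep my eye on two pairs of atoms, O6 with C5 and N3 with C9. 5% into the stretch of the path in which the bonds change, the electronic energy at B3LYP-D3(BJ)/def2-SVP in the gas phase stands at 15.4 kcal/mol above the complex of the two partners; O6-C5 is 2.48 Å long (bond order 0.05), N3-C9 is 2.41 Å long (0.08).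

Where does the transition state lie? The transition state is reached at 42% of the stretch of the path in which the bonds change.

How high does the barrier stand? In the calculation the step has a barrier of 25.9 kcal/mol at B3LYP-D3(BJ)/def2-SVP in the gas phase, in electronic energy, above the complex of the two partners. Beside it stands a barrier of 30.6 kcal/mol at ωB97M-V/def2-TZVP//B3LYP-D3(BJ)/def2-SVP in the gas phase, in electronic energy, above the complex of the two partners.

How far have the forming bonds come at that saddle point? At the transition state the two forming bonds stand, on average, at 38% of their change in bond order; under 40% counts as early and over 60% as late, so it is early; the per cent of the stretch measures something else, the place on the way. The path has a single stage.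

I move on along the path and look again at O6-C5 and N3-C9. 50% into the stretch of the path in which the bonds change, the electronic energy at B3LYP-D3(BJ)/def2-SVP in the gas phase stands at 25.2 kcal/mol above the complex of the two partners; O6-C5 is 2.10 Å long (bond order 0.34), N3-C9 is 1.90 Å long (0.57). At 50% of that stretch the path is not yet at its end: the energy there lies 29.3 kcal/mol above the minimum at the product end of the path. The calculation gives a -4.1 kcal/mol reaction energy at B3LYP-D3(BJ)/def2-SVP in the gas phase, in electronic energy, between the minima at the two ends of the path.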